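Let us begin with what is drawn on the board. The reactant is `[H]/N=[C:7](\[C:9](N(C)N)=[N:5]\[H])[CH2:2]C`. C7 and C9 are neighbours, joined by a single bond, and each is doubly bonded to a nitrogen that bears one hydrogen. C7 carries the ethyl group through its methylene carbon C2. C9 carries the methylhydrazino group, and its imine nitrogen is N5. The product is `[H]/N=[C:7]1\[NH:5][C:9]1(N(C)N)[CH2:2]C`, a three-membered ring made of C7, N5 and C9, with the other imine group left outside the ring on C7.

Which bonds have to change? C2-C7 breaks and C2-C9 forms, so the ethyl group stands on C9 in the product. C7-N5 forms, and that is the bond that makes the ring. C9-N5 drops to a single bond. The four reacting atoms C2, C7, N5 and C9 make up a ring of four at the transition state.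

What would one expect from the structures alone? The forecaster reasoned that an alkyl shift between neighbouring carbons is here joined to a ring closure, and it thought both parts costly. It argued that a small ring is made, that a pi bond is given up for a sigma bond in that ring, and that the ethyl carbon should have to bridge two carbons with a single bonding pair. The forecaster thought that the methylhydrazino group and the imine nitrogen on C7 could help somewhat, but it judged that they would not offset the loss of conjugation between the two imine units. The barrier was therefore expected to be very high. For the geometry the forecaster pictured the migrating carbon almost symmetrically above the two carbons. The forecaster reasoned that the breaking bond is an ordinary single bond while C9 should still keep much of its imine character, so it expected the breaking to be somewhat further along than the making.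

Now we look at the saddle point itself, where the calculation gives lengths of 1.99 Å for C2-C9 and 2.37 Å for C7-N5 and 2.20 Å for C2-C7 at the transition state. On the new bond of the ethyl carbon: the forecast of 2.15 Å for C2-C9 was 0.16 Å too long. On the old one: the forecast of 2.05 Å for C2-C7 was 0.15 Å too short, which counts as a hit.

How far has each bond come? A word on definitions: bond orders are Wiberg bond orders in the IAO basis and charges are IAO charges, at B3LYP-D3(BJ)/def2-SVP on the data set's geometries. On the migrating carbon's two bonds: C2-C7 has made 69% of its change in bond order at the transition state, and C2-C9 has made 45% of its change in bond order. On these two bonds set side by side: the blind forecast that C2-C7 would be further along than C2-C9 at the transition state holds: at the transition state, C2-C7 is further along than C2-C9. The ring bond is the next to ask about: C7-N5 has made 17% of its change in bond order at the transition state. For the imine bond inside the four-atom ring the calculation finds a bond order of 1.39 for C9-N5. Over all of them, on average the three forming and breaking bonds stand at 44% of their change in bond order, and the transition state is central.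

Where does the charge sit in that picture? The calculation puts N5 with a charge of -0.68 e at the transition state, next to C7 with a charge of 0.25 e and C9 with a charge of 0.24 e.

Only now do we ask how high this is, and we fix the convention: unless something else is named, an energy here is an electronic energy at B3LYP-D3/TZVP in the gas phase, and a barrier is counted from the reactant as the data set optimised it on its own. Bond orders and charges are ours, at B3LYP-D3(BJ)/def2-SVP on the geometries of the RGD1 data set; the energies are that set's own, at B3LYP-D3/TZVP; the set assigned the saddle point to this reaction with a trained classifier, and it reports no path followed from it at a DFT level. For the forward step the calculation gives a barrier in electronic energy at B3LYP-D3/TZVP in the gas phase (above the reactant as the data set optimised it on its own) that comes to 92.2 kcal/mol. On that height: the blind forecast of 62.0 kcal/mol for the barrier in electronic energy at B3LYP-D3/TZVP in the gas phase (above the reactant as the data set optimised it on its own) was 30.2 kcal/mol too low. Setting the two sides against each other, we get a 31.3 kcal/mol reaction energy in electronic energy at B3LYP-D3/TZVP in the gas phase (between the molecules of the two sides, each as the data set optimised it on its own). For the back reaction, the opening of the three-membered ring, the calculation gives a reverse barrier of 60.9 kcal/mol in electronic energy at B3LYP-D3/TZVP in the gas phase (above the product as the data set optimised it on its own).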